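Reading the dipole `O=C1CC[N+:3](=[CH2:9])[N-:6]1` as drawn: N3 carries the plus charge and a double bond to the methylene carbon C9, which bears only hydrogens. N6 next door carries the minus charge and is bonded to the carbonyl carbon, so the acyl group sits directly on that nitrogen. N3 and N6 both belong to a five-membered ring, with the carbonyl carbon and two methylene carbons making up the rest. The partner `CC(C)C[C:7]#[CH:8]` is a terminal alkyne: C8 carries one hydrogen, C7 carries the isobutyl group, and C7-C8 is the triple bond.

Each end of the dipole has to find one alkyne carbon, and two pairings exist. One is `O=C1CC[N+:3](=[CH2:9])[N-:6]1.CC(C)C[C:7]#[CH:8]>>CC(C)C[C:7]1=[CH:8][N:6]2C(=O)CC[N:3]2[CH2:9]1`: C9-C7 forms and N6-C8 forms. This is the substituted carbon at carbon path, with the isobutyl-bearing carbon bonded to the methylene carbon. The other is `O=C1CC[N+:3](=[CH2:9])[N-:6]1.CC(C)C[C:7]#[CH:8]>>CC(C)C[C:7]1=[CH:8][CH2:9][N:3]2CCC(=O)[N:6]21`: C9-C8 forms and N6-C7 forms. This is the substituted carbon at nitrogen path, with the isobutyl-bearing carbon bonded to the acylated nitrogen. On both, C9-N3 drops to a single bond and the alkyne carbons end up joined by a double bond.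

What should decide between the pairings, from the structures alone? The forecaster reasoned that the acylated N6 would be a poor nucleophile and that C9 would be the natural electrophilic site. It reasoned that the alkyl group would polarize the alkyne only weakly, with C8 slightly the richer end. The forecaster argued that pairing C8 with C9 would follow that polarization, but it judged that this effect would be small. It thought that the branched chain on C7 would sit best next to C9, with only hydrogens on that carbon and the carbonyl away from it. The forecaster argued that C7 beside N6 would put the chain against the ring fusion and the acyl group. The forecaster expected that this preference would outweigh the polarization, and that the path forming C9-C7 and N6-C8 would have the lower barrier by a slight gap.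

For the energies that come now: unless something else is named, an energy here is an electronic energy at ωB97M-V/def2-TZVP on geometries from B3LYP-D3(BJ)/def2-SVP in the gas phase and a barrier is counted from the separated molecules. The blind forecast that the substituted carbon at carbon path would have the lower barrier does not hold: the barrier in electronic energy above the separated molecules at ωB97M-V/def2-TZVP//B3LYP-D3(BJ)/def2-SVP in the gas phase on the substituted carbon at carbon path, 11.3 kcal/mol, is higher than that on the substituted carbon at nitrogen path, 8.1 kcal/mol. On the size of the gap, the blind forecast of 1.5 kcal/mol for the gap by which the substituted carbon at carbon path would lie below the other, both barriers taken in electronic energy above the separated molecules at ωB97M-V/def2-TZVP//B3LYP-D3(BJ)/def2-SVP in the gas phase, came out 4.7 kcal/mol too large.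

Now the saddle points, one at a time. For the charges further down, the bond orders are of Wiberg's kind, in the IAO basis and the charges are IAO charges, at B3LYP-D3(BJ)/def2-SVP. How far apart are the reacting atoms? The saddle point joining C7 to C9 shows 2.20 Å for C9-C7 and 2.24 Å for N6-C8 at the transition state of the substituted carbon at carbon path. The saddle point joining C7 to N6 shows 2.12 Å for C9-C8 and 2.45 Å for N6-C7 at the transition state of the substituted carbon at nitrogen path. Looking at that second geometry again, at the transition state of the substituted carbon at nitrogen path, N6-C7 is less advanced than C9-C8. The transition state is early in both paths.

Now the two barriers side by side. The barrier in electronic energy above the separated molecules at ωB97M-V/def2-TZVP//B3LYP-D3(BJ)/def2-SVP in the gas phase of the substituted carbon at carbon path lies 3.2 kcal/mol above that of the substituted carbon at nitrogen path. What that comes to for the fork: the substituted carbon at nitrogen path is favoured over the substituted carbon at carbon path, of the paths computed.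

What sets the two saddle points apart? Start at the methylene carbon: the charge on C9 at the transition state of the substituted carbon at nitrogen path, -0.15 e, and that at the transition state of the substituted carbon at carbon path, -0.17 e, are about the same. The nitrogen end comes next: the saddle point joining N6 to C8 has -0.29 e on N6 at the transition state of the substituted carbon at carbon path, and the one joining N6 to C7 has -0.31 e on N6 at the transition state of the substituted carbon at nitrogen path. On the alkyne carbons, the saddle point joining C7 to C9 has -0.08 e on C7 at the transition state of the substituted carbon at carbon path and -0.19 e on C8. At the saddle point joining C8 to C9, the same two carbons have 0.03 e on C7 at the transition state of the substituted carbon at nitrogen path and -0.28 e on C8.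

Past the saddle points lie the products: the reaction energy in electronic energy between the separate, relaxed molecules of the two sides at ωB97M-V/def2-TZVP//B3LYP-D3(BJ)/def2-SVP in the gas phase on the substituted carbon at nitrogen path, -60.8 kcal/mol, is lower than that on the substituted carbon at carbon path, -58.0 kcal/mol. One last comparison to keep beside the first: the barrier in electronic energy above the separated molecules at B3LYP-D3(BJ)/def2-SVP in the gas phase on the substituted carbon at nitrogen path, 2.7 kcal/mol, is lower than that on the substituted carbon at carbon path, 7.3 kcal/mol.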